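`O=c1o[cH:9][cH:8][cH:5][c:3]1C(F)(F)F.CS[C:6]#[CH:4]>>CS[C:6]1=[CH:4][C@H:9]2OC(=O)[C@:3]1(C(F)(F)F)[CH:5]=[CH:8]2`

`O=c1o[cH:9][cH:8][cH:5][c:3]1Cl.CS[C:6]#[CH:4]>>CS[C:6]1=[CH:4][C@@H:9]2OC(=O)[C@@:3]1(Cl)[CH:5]=[CH:8]2`

The two reactions drawn here belong to one class: read from left to right, each is a Diels-Alder reaction of a 2-pyrone with an alkyne.

Both reactions share the alkyne, methyl ethynyl sulfide, whose triple bond C6-C4 carries a methylthio group on C6 and a hydrogen on C4. Both also share the pyrone skeleton: a six-membered ring that holds one oxygen atom with a carbonyl group beside it. From the ring oxygen the ring runs through C9, C8, C5 and C3 to the carbonyl carbon, and C9, C8 and C5 each carry a hydrogen. In the trifluoromethyl member and the chloro member alike, two bonds form, C3-C6 and C9-C4, and no bond breaks. As drawn, C3-C5 and C8-C9 each drop to a single bond, C5-C8 rises to a double bond, and C6-C4 is a double bond in the products. The one group that is changed is the substituent on C3: a trifluoromethyl group in the trifluoromethyl member, a chlorine atom in the chloro member. It sits directly on a reacting atom, the pyrone end of the new C3-C6 bond. Each product is a bicyclic lactone with C3 and C9 as bridgeheads, joined by three bridges of two atoms each: C6-C4, C5-C8, and the carbonyl carbon with the ring oxygen. The methylthio group stays on C6, and the varied substituent stays on C3.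

Each structure is the one optimised in the gas phase, with the solvent model added by a single-point calculation; the barriers are given in electronic energy, all of them at B3LYP-D3(BJ)/def2-SVP; at 1.0 kcal/mol or less a gap counts as too close to call; both members' barriers are counted from the separated molecules. The barriers in the gas phase are 14.7 kcal/mol for the trifluoromethyl member and 13.3 kcal/mol for the chloro member; between the two lies a gap of 1.4 kcal/mol, the chloro member being the lower. In a conductor-like polarizable continuum model of toluene one finds a barrier of 15.3 kcal/mol for the trifluoromethyl member and of 14.3 kcal/mol for the chloro member; at 1.0 kcal/mol apart the two are too close to call. Set against the gas phase, the conductor-like model of toluene moves the trifluoromethyl member's barrier by +0.6 kcal/mol and the chloro member's by +1.0 kcal/mol; the gap between the two, counted as the chloro member's barrier less the trifluoromethyl member's, changes from -1.4 kcal/mol to -1.0 kcal/mol, by 0.4 kcal/mol. Among 533 counted pairs that 315 reactions of the class form, the same change of medium moves a barrier by 0.7 kcal/mol in the median and a pair's gap by 0.2 kcal/mol, sizes without sign; eight of ten gaps move by 0.5 kcal/mol or less; where the gap is called in the gas phase, in 344 pairs, the order holds in the conductor-like model of toluene in 320, turns in none and is too close to call in 24; this pair is one of those counted. If a further pair of this class is in question, the gap in the conductor-like model of toluene is estimated as the gap in the gas phase, plus or minus 0.5 kcal/mol in eight cases of ten; against a gap's 0.2 kcal/mol, a barrier's own median move is 0.7 kcal/mol: twice as much or more; how true the continuum model is lies outside these numbers. Worked on this pair: a move of 0.4 kcal/mol, within the allowance of 0.5 kcal/mol; the chloro member has the lower barrier in the gas phase; in the conductor-like model of toluene the two are too close to call.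

How often such an estimate holds was counted on some computed cases of the class; for further cases it may hold less often.

With the geometries unchanged, a better level, ωB97M-V/def2-TZVP, gives gas-phase barriers of 23.2 kcal/mol for the trifluoromethyl member and 21.0 kcal/mol for the chloro member.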